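`CC[N+:5](=[CH2:2])[O-:6].N#C/[CH:7]=[CH:1]\C#N`

I have to make C2-C7 and O6-C1 in this reaction: `CC[N+:5](=[CH2:2])[O-:6].N#C/[CH:7]=[CH:1]\C#N>>CC[N:5]1[CH2:2][C@H:7](C#N)[C@H:1](C#N)[O:6]1`.

As drawn, from left to right, this step is a 1,3-dipolar cycloaddition of a nitrone to an alkene.

I read the left side. N5 carries the positive charge. It holds the ethyl group, a double bond to the methylene end C2, and a single bond to O6. O6 carries the negative charge. So C2, N5 and O6 are the three atoms that react on this partner.

The other partner is plainer. C7 and C1 are joined by a double bond. Each carries one cyano group and one hydrogen, and the two cyano groups are drawn on the same side of C7-C1.

Now the right side. C2 ends up bonded to C7. O6 ends up bonded to C1. That closes a ring of five atoms: N5, C2, C7, C1, O6. C2-N5 drops to a single bond. C7-C1 drops to a single bond. Both formal charges are gone. The ethyl group stays on N5. C1 now holds O6, its cyano group, its hydrogen and C7. C7 now holds C2, its cyano group, its hydrogen and C1.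

The transition state I follow is the endo one, with the cyano group as the reference.

Energies come next, so I fix my terms. Unless something else is named, barriers are counted from the complex of the two partners and given in electronic energy, in the gas phase, at B3LYP-D3(BJ)/def2-SVP. By bond order is meant the Wiberg bond order in the IAO basis, by charge the IAO charge.

Now I walk the path from the reactant end. I keep my eye on C2 and C7, then on O6 and C1. Once 26% of the stretch of the path in which the bonds change lies behind, the electronic energy at B3LYP-D3(BJ)/def2-SVP in the gas phase has come to 7.2 kcal/mol above the complex of the two partners; C2-C7 measures 2.39 Å (bond order 0.18), O6-C1 measures 2.23 Å (0.20).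

I want the top of the climb next. Where does the transition state lie? 51% of the stretch of the path in which the bonds change lies before the transition state.

How high does it stand? The calculation gives a barrier of 11.2 kcal/mol at B3LYP-D3(BJ)/def2-SVP in the gas phase, in electronic energy, above the complex of the two partners. Beside it stands a barrier of 12.8 kcal/mol at ωB97M-V/def2-TZVP//B3LYP-D3(BJ)/def2-SVP in the gas phase, in electronic energy, above the complex of the two partners.

How far have the two forming bonds come at that point? At the transition state the two forming bonds stand, on average, at 43% of their change in bond order; under 40% counts as early and over 60% as late, so it is central; the per cent of the stretch measures something else, the place on the way.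

Along the path the bonds change in one stage.

Past the saddle point I return to C2-C7 and O6-C1. Once 75% of the stretch of the path in which the bonds change lies behind, the electronic energy at B3LYP-D3(BJ)/def2-SVP in the gas phase has come to 3.9 kcal/mol above the complex of the two partners; C2-C7 measures 1.77 Å (bond order 0.77), O6-C1 measures 1.83 Å (0.64).

The path goes on beyond the point at 75% of that stretch: the energy there is still 17.5 kcal/mol above the minimum at the product end of the path. The calculation assigns the step a -13.6 kcal/mol reaction energy at B3LYP-D3(BJ)/def2-SVP in the gas phase, in electronic energy, between the minima at the two ends of the path.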